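Bonds to make and break, read straight off `C[C:9]1=[CH:4][CH:3]=[C:8](C(F)(F)F)[CH2:5][CH2:12]1.O=C1OC(=O)[CH:2]=[CH:6]1>>C[c:9]1[cH:4][cH:3][c:8](C(F)(F)F)[cH:5][cH:12]1.O=C1OC(=O)[CH2:2][CH2:6]1`: H5-C6 and H12-C2 form, H5-C5 and C12-H12 break. As drawn, from left to right, this step is a transfer of two hydrogens from a dihydroarene to an alkene, drawn as one step. Note to self: keep the two rings apart. On the left, `C[C:9]1=[CH:4][CH:3]=[C:8](C(F)(F)F)[CH2:5][CH2:12]1` is a six-membered carbon ring, and going round it the atoms run C9, C4, C3, C8, C5, C12. It has two double bonds, C9-C4 and C3-C8, linked by the single bond C4-C3. C9 carries the methyl group and C8 the trifluoromethyl group, while C4 and C3 have one hydrogen each. The reacting carbons C5 and C12 are neighbouring methylene carbons, with C5 bonded to C8 and C12 bonded to C9. H5 is one of the two hydrogens on C5, and H12 is one of the two on C12. The partner, `O=C1[CH:6]=[CH:2]C(=O)O1`, is maleic anhydride, a five-membered ring of two carbonyl carbons, one ring oxygen, C2 and C6. C2-C6 is its double bond, and each of these two carbons has one hydrogen and one carbonyl neighbour. H5 goes from C5 to C6, and H12 goes from C12 to C2. What's new on one side is the benzene ring of `C[c:9]1[cH:4][cH:3][c:8](C(F)(F)F)[cH:5][cH:12]1`, where C5 and C12 bear one hydrogen each. On the other side, in `O=C1[CH2:6][CH2:2]C(=O)O1`, C6-C2 drops to a single bond, and C2 and C6 are methylene carbons. On geometries from B3LYP-D3(BJ)/def2-SVP throughout: electronic energies in the gas phase, with barriers from the separated molecules. +0.6 kcal/mol: by so much this step's barrier moves from M06-2X/def2-TZVP, 28.6 kcal/mol, to ωB97M-V/def2-TZVP, 29.2 kcal/mol. The median move among 50 steps of its class computed alike is +1.3 kcal/mol; between +0.9 kcal/mol and +1.7 kcal/mol fall eight of ten moves: this step lies under the lower end of that span. For a next step of this class computed alike, add the class's median to its barrier at M06-2X/def2-TZVP and allow 0.4 kcal/mol either way for the barrier at ωB97M-V/def2-TZVP: of the steps counted, eight of ten or more bear that out. If nothing is added, this step's barrier at M06-2X/def2-TZVP is 0.6 kcal/mol off the one at ωB97M-V/def2-TZVP; the sum with the median, 29.9 kcal/mol, is 0.7 kcal/mol off, outside the allowance; here the barrier at M06-2X/def2-TZVP taken as it is lies nearer than the sum. This step does not belong to the 50 steps counted.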